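`CO[C@@:2]12[CH:6]=[CH:9][C@@H:11]([O:8][C:1]1=O)[C:7](C(F)(F)F)=[CH:3]2>>CO[c:2]1[cH:6][cH:9][cH:11][c:7](C(F)(F)F)[cH:3]1.O=[C:1]=[O:8]`

`CO[C@:2]12[CH:6]=[CH:9][C@H:11]([O:8][C:1]1=O)[C:7](c1cccs1)=[CH:3]2>>CO[c:2]1[cH:6][cH:9][cH:11][c:7](-c2cccs2)[cH:3]1.O=[C:1]=[O:8]`

One class holds both reactions shown: taken from left to right as drawn, either one is a retro-Diels-Alder loss of carbon dioxide from the bicyclic adduct of a 2-pyrone and an alkyne.

Both members carry the same bicyclic frame on the left-hand side: the bridgehead carbons C2 and C11 are linked by three bridges, the alkene C6-C9, the alkene C3-C7 and the lactone unit C1-O8, with C1 bonded to C2 and O8 bonded to C11, and a methoxy group sits on C2. The right-hand side of each reaction holds two molecules: carbon dioxide, made up of C1, O8 and the carbonyl oxygen of the lactone, and a benzene ring of C2, C6, C9, C11, C7 and C3 that bears the methoxy group on C2. Two bonds break in both members, C2-C1 and C11-O8. No pair of atoms unbonded on the left is bonded on the right. O8-C1 rises to a double bond. C2-C6, C2-C3, C9-C11 and C11-C7, single on the left, gain double-bond character in the benzene ring, and C6-C9 and C3-C7, double on the left, become bonds of that ring. The one changed group stands on C7: a trifluoromethyl group in the trifluoromethyl member, a 2-thienyl group in the 2-thienyl member. On the left-hand side C7 is an alkene carbon next to the bridgehead C11, which holds O8. On the right-hand side it is the ring carbon between C11 and C3, with C3 separating it from the methoxy-bearing C2.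

Reaction energies are ranked with their signs, the more negative being the lower, and not ranked at 1.0 kcal/mol or less apart; either member's reaction energy is a difference between the separate, relaxed molecules of the two sides: right-hand side less left-hand side; the level B3LYP-D3(BJ)/def2-SVP and electronic energy are common to the four reaction energies; the four numbers rest on the structures optimised in the gas phase. In the gas phase, -54.3 kcal/mol is computed as the reaction energy of the trifluoromethyl member, -51.9 kcal/mol as that of the 2-thienyl member, so that the trifluoromethyl member lies 2.4 kcal/mol lower. In a conductor-like polarizable continuum model of acetonitrile the trifluoromethyl member shows a reaction energy of -52.4 kcal/mol, the 2-thienyl member one of -49.7 kcal/mol; the trifluoromethyl member's reaction energy is the lower of the two, by 2.7 kcal/mol. The difference, the 2-thienyl member's reaction energy less the trifluoromethyl member's, is itself a reaction energy: that of a formal exchange, the 2-thienyl member's reaction run forwards and the trifluoromethyl member's run backwards. As the medium changes, the trifluoromethyl member's reaction energy shifts by +1.9 kcal/mol, the 2-thienyl member's by +2.2 kcal/mol; the difference reads +2.4 kcal/mol in the gas phase and +2.7 kcal/mol in the conductor-like model of acetonitrile and so changes by 0.3 kcal/mol. In this class, where 326 pairs of 245 reactions are counted, the median shift of a reaction energy is 3.1 kcal/mol in size, the median change of a difference 0.3 kcal/mol; eight in ten differences change by 0.5 kcal/mol or less; for the 247 pairs that can be ranked in the gas phase, the ranking in the conductor-like model of acetonitrile is the same in 234, reversed in none and too close to call in 13; this pair is part of that count. In the case of one more pair from this class, the difference in the conductor-like model of acetonitrile can be put equal to the one in the gas phase, a rule that is off by 0.5 kcal/mol or less eight times out of ten; the ranking is kept in 234 of 247 ranked pairs; single reaction energies are shifted at least twice as much, 3.1 kcal/mol against 0.3 kcal/mol in the median; what is measured is the change of medium, not the error of the continuum model. Held against that rule, this pair's difference changes by 0.3 kcal/mol, within the rule's 0.5 kcal/mol; the trifluoromethyl member stays the lower member, in the gas phase and in the conductor-like model of acetonitrile.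

How often such an estimate holds was counted on some computed cases of the class; for further cases it may hold less often.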